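The question asks for the course of the step `CN(C)[C:3]([O:9][CH2:6]/[CH:5]=[CH:4]/C)=[S:8]>>CN(C)[C:3](=[O:9])[S:8][C@@H:4](C)[CH:5]=[CH2:6]` from the reactant end of its path to the product end.

The bond to be made is S8-C4 and the bond to be broken is O9-C6. In the reactant, C3 carries the dimethylamino group, is double-bonded to S8 and single-bonded to O9. O9 is bonded to the methylene carbon C6, C6 is joined to C5, and C5 is double-bonded to C4, the carbon that bears the methyl group. In the product, C3 keeps the dimethylamino group, O9 is double-bonded to C3, S8 links C3 to C4, and C4 carries the methyl group and the vinyl group made of C5 and C6. The drawing also changes the bonds between these atoms: C3-O9 rises to a double bond, S8-C3 drops to a single bond, C6-C5 rises to a double bond, and C5-C4 drops to a single bond. Counting from S8 through C3, O9, C6 and C5 to C4 gives a chain of six atoms, and S8-C4 joins its two ends.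

As drawn, from left to right, this step is a [3,3] rearrangement of an O-allylic thiono compound to the S-allylic thiolo compound, drawn as one step. Along the path the bonds change in one stage. In the calculation the reacting atoms form a ring of six atoms at the transition state, and its shape is a chair: they lie roughly as in the chair form of cyclohexane.

Energies enter now, in the setting, unless another is named: electronic energy, B3LYP-D3(BJ)/def2-SVP, the gas phase, with a barrier measured from the minimum at the reactant end of the path. Bond orders are Wiberg bond orders in the IAO basis and charges are IAO charges.

Where on the path does the transition state lie? 33% of the stretch of the path in which the bonds change lies before the transition state. What are the lengths and bond orders of S8-C4 and O9-C6 at that place? 33% into the stretch of the path in which the bonds change, the electronic energy at B3LYP-D3(BJ)/def2-SVP in the gas phase stands at 26.5 kcal/mol above the minimum at the reactant end of the path; S8-C4 is 2.62 Å long (bond order 0.28), O9-C6 is 1.91 Å long (0.41). How high is the barrier at each of the two levels of the calculation? The calculation gives a barrier of 26.5 kcal/mol above the minimum at the reactant end of the path, in electronic energy at B3LYP-D3(BJ)/def2-SVP in the gas phase. Beside it stands a barrier of 31.8 kcal/mol above the minimum at the reactant end of the path, in electronic energy at ωB97M-V/def2-TZVP//B3LYP-D3(BJ)/def2-SVP in the gas phase. Is this transition state early, central or late? At the transition state the two forming and breaking bonds stand, on average, at 41% of their change in bond order; under 40% counts as early and over 60% as late, so it is central; the per cent of the stretch measures something else, the place on the way.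

Look once more at S8 on its way to C4 and at O9 with its bond to C6. 99% into the stretch of the path in which the bonds change, the electronic energy at B3LYP-D3(BJ)/def2-SVP in the gas phase stands at 6.6 kcal/mol above the minimum at the reactant end of the path; S8-C4 is 2.00 Å long (bond order 0.86), O9-C6 is 2.55 Å long (0.02). The point at 99% of that stretch is not the path's end: its energy stands 16.1 kcal/mol above the minimum at the product end of the path. The step comes out at a reaction energy of -9.5 kcal/mol between the minima at the two ends of the path, in electronic energy at B3LYP-D3(BJ)/def2-SVP in the gas phase.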